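Both reactants are five-membered rings, `COC(=O)[C:8]1=[C:3](C)[CH2:5][S:2](=O)(=O)[CH2:9]1` and `CCC(=O)[C:8]1=[C:3](C)[CH2:5][S:2](=O)(=O)[CH2:9]1`. In each, S2 carries two oxygens and sits between the methylene carbons C5 and C9. C5 is joined to C3, C9 is joined to C8, and C3 and C8 share the ring's double bond. C3 bears a methyl group. C8 bears the group that varies: methoxycarbonyl in one member, propanoyl in the other.

What has to happen? C5-S2 and C9-S2 break, sulfur dioxide leaves, and what stays is the diene `[CH2:5]=[C:3](C)[C:8](=[CH2:9])C(=O)OC` or `[CH2:5]=[C:3](C)[C:8](=[CH2:9])C(=O)CC`. C5-C3 rises to a double bond, C8-C9 rises to a double bond, and C3-C8 drops to a single bond.

Where does the change sit? C8 keeps its three neighbours: C3, C9 and the carbonyl carbon of the group. It stands next to C9, which loses its bond to S2. C5 lies two bonds from C8 by way of C3.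

What should such a change do? The forecaster judged it a remote electronic perturbation on an essentially identical core. The forecaster reasoned that the emerging C8-C9 double bond would extend the conjugation of the carbonyl group. A stronger acceptor should gain slightly more on the way to the transition state. A ketone should be a somewhat better acceptor than an ester, and the propanoyl member should have the marginally lower barrier. The forecaster expected the two barriers to lie close together, with the ketone very slightly favoured.

Barriers are counted from the reactant at its lowest located minimum; unless something else is named they are given in electronic energy, in the gas phase, at ωB97M-V/def2-TZVP//B3LYP-D3(BJ)/def2-SVP. The blind forecast that the two barriers would come out about the same does not hold: the barrier in electronic energy above the reactant at its lowest located minimum at ωB97M-V/def2-TZVP//B3LYP-D3(BJ)/def2-SVP in the gas phase for the methoxycarbonyl member, 36.1 kcal/mol, is higher than that for the propanoyl member, 35.0 kcal/mol. On the size of the gap, the blind forecast of 0.5 kcal/mol for the gap between the two barriers in electronic energy above the reactant at its lowest located minimum at ωB97M-V/def2-TZVP//B3LYP-D3(BJ)/def2-SVP in the gas phase came out 0.6 kcal/mol too small. With the propanoyl group on C8 in place of the methoxycarbonyl group, the barrier in electronic energy above the reactant at its lowest located minimum at ωB97M-V/def2-TZVP//B3LYP-D3(BJ)/def2-SVP in the gas phase of the propanoyl member lies 1.1 kcal/mol below that of the methoxycarbonyl member.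

The breaking bonds come next, each at its own carbon. By bond order is meant the Wiberg bond order in the IAO basis, at B3LYP-D3(BJ)/def2-SVP. C9 is the methylene next to the changed group, and the bond to look at here is C9-S2. The share of its change in bond order that C9-S2 has made at the transition state of the methoxycarbonyl member, 59%, is larger than that at the transition state of the propanoyl member, 49%. Across the ring stands C5, with its own bond to S2. The share of its change in bond order that C5-S2 has made at the transition state of the methoxycarbonyl member, 57%, is smaller than that at the transition state of the propanoyl member, 63%. Inside the methoxycarbonyl member alone, at the transition state of the methoxycarbonyl member, C9-S2 and C5-S2 are about equally far along. Over both bonds, the mean share of their change in bond order that the two breaking bonds have made at the transition state of the methoxycarbonyl member, 58%, and that at the transition state of the propanoyl member, 56%, are about the same.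

How evenly do the two bonds go? The synchronicity at the transition state of the propanoyl member, 0.88, is smaller than that at the transition state of the methoxycarbonyl member, 0.98.

And where on the path does the saddle point stand? The transition state is central in both members.

Where does the step end? The reaction energy in electronic energy between the separate, relaxed molecules of the two sides at ωB97M-V/def2-TZVP//B3LYP-D3(BJ)/def2-SVP in the gas phase for the propanoyl member, 20.0 kcal/mol, is lower than that for the methoxycarbonyl member, 21.9 kcal/mol.

What does the method that gave the geometries say of the barriers? The barrier in electronic energy above the reactant at its lowest located minimum at B3LYP-D3(BJ)/def2-SVP in the gas phase for the propanoyl member, 21.1 kcal/mol, is lower than that for the methoxycarbonyl member, 22.4 kcal/mol.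

Which bond's share of change goes with the barrier in this pair?

In this pair the lower barrier in electronic energy above the reactant at its lowest located minimum at ωB97M-V/def2-TZVP//B3LYP-D3(BJ)/def2-SVP in the gas phase goes with the smaller share of its change in bond order that C9-S2 has made at the transition state.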